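Start with the groups on the reacting atoms. In phenyldiazomethane, `[N-:2]=[N+:1]=[CH:7]c1ccccc1`, C7 carries a phenyl ring and one hydrogen and is joined by a double bond to N1, which bears the formal plus charge, while N2 at the end of the chain bears the formal minus charge. In cyclopropene, `[CH:4]1=[CH:6]C1`, C6 and C4 share the double bond, each carries one hydrogen, and a methylene group bridges them to close a three-membered ring. The reaction as drawn is `c1ccc([CH:7]=[N+:1]=[N-:2])cc1.C1[CH:6]=[CH:4]1>>c1ccc([C@@H:7]2[N:1]=[N:2][C@H:4]3C[C@@H:6]23)cc1`.

C6 and C4 bear the same groups, so it makes no difference to the connectivity which of them meets C7 and which meets N2. Now read the product. C7 keeps its phenyl ring and its hydrogen and has single bonds to N1 and to C6. N2 has a single bond to C4, and a double bond joins N1 and N2. The atoms C7, N1, N2, C4 and C6 make up a five-membered ring, and this ring shares its C6-C4 edge with the three-membered ring, which stays in place with its methylene group. C7, C4 and C6 are stereocentres in the structure as drawn. At the transition state the reacting atoms form a ring of five atoms. How high is the barrier to that arrangement?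

No structure was relaxed in a solvent: each number there rests on single points at the gas-phase geometries and is set against the gas phase; energies are electronic, at B3LYP-D3(BJ)/def2-SVP, the barrier counted from the complex of the two partners; 0.5 kcal/mol or less counts as about the same. For this ring closure the calculation finds a barrier of 11.1 kcal/mol in the gas phase. The conductor-like model raises the barrier by 0.1 kcal/mol in acetonitrile and leaves it unchanged to the tenth of a kcal/mol in toluene: both count as about the same as in the gas phase. The methylene group of cyclopropene has no bond on the list of those that change. SMD lowers the barrier by 0.1 kcal/mol in acetonitrile and raises it by 0.1 kcal/mol in toluene: both count as about the same as in the gas phase. The same goes for the phenyl ring on C7. For each solvent the two continuum models, the conductor-like one and SMD, give barriers within 0.5 kcal/mol of each other. The charges are IAO charges. The labelled atoms are the diazo carbon C7, the nitrogens N1 and N2, and the alkene carbons C6 and C4: C7-C6 and N2-C4 are the new bonds, C7-N1 and C6-C4 each drop to a single bond, and N2-N1 is drawn as a double bond on both sides. At the transition state the labelled atoms bear 0.14 e less charge, signs aside, than at the reactant end of the path. Take 100 steps computed alike whose labelled atoms bear over 0.10 e less charge, signs aside, at the transition state: acetonitrile in the conductor-like model lowers the barrier in 31 of them, leaves it about the same in 35 and raises it in 34; this step is among the 35 with about the same barrier; in SMD acetonitrile leaves this step's barrier about the same.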